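In the step `O=[C:5]1[C@H:3]2[CH:2]=[C:10](c3ccccc3)[C@@H:9]([O:7]1)[C:1](Br)=[CH:4]2>>O=[C:5]=[O:7].Br[c:1]1[cH:9][c:10](-c2ccccc2)[cH:2][cH:3][cH:4]1`, bromine sits on C1 and a phenyl group on C10, two carbons that are each bonded to the bridgehead carbon C9, and C9 carries the ring oxygen O7. As drawn, from left to right, this step is a retro-Diels-Alder loss of carbon dioxide from the bicyclic adduct of a 2-pyrone and an alkyne. The reactant `O=[C:5]1[O:7][C@H:9]2[C:1](Br)=[CH:4][C@@H:3]1[CH:2]=[C:10]2c1ccccc1` is bicyclic, with three six-membered rings: its bridgeheads, C3 and C9, are linked by three bridges of two atoms each, namely C2 and C10, C4 and C1, and C5 and O7. C5 is the carbonyl carbon of a cyclic ester and is bonded to the bridgehead C3, which bears one hydrogen. The six carbons C1, C2, C3, C4, C9 and C10 make up a cyclohexadiene ring with the double bonds C2-C10 and C4-C1. The product side holds two molecules: carbon dioxide `O=[C:5]=[O:7]`, made of C5, O7 and the carbonyl oxygen, and the biaryl `Br[c:1]1[cH:4][cH:3][cH:2][c:10](-c2ccccc2)[cH:9]1`, whose bromine and phenyl group stand meta to each other on a benzene ring built from those six carbons. Two bonds break, C3-C5 and C9-O7, and no bond forms between atoms that are unbonded in the reactant. O7-C5 rises to a double bond. C3-C2, C3-C4, C10-C9 and C9-C1, single in the reactant, gain double-bond character. C2-C10 and C4-C1, double in the reactant, are ring bonds of the benzene ring on the product side. C3 and C9 are the two stereocentres of the reactant, and the product has none. Energies, geometries and harmonic frequencies alike come from B3LYP-D3(BJ)/def2-SVP, gas phase; in this class one molecule becomes two; the two reaction energies told here are taken between the separate, relaxed molecules of the two sides, as the product side's energy less the reactant side's; 298.15 K, every species an ideal gas at 1 atm. This step's reaction energy is -47.4 kcal/mol in electronic energy and -60.7 kcal/mol in free energy: a correction of -13.3 kcal/mol. One molecule ends as two, so vibration has turned into free motion: the entropy term alone comes to -12.1 kcal/mol; the remaining -1.2 kcal/mol of the correction comes from zero-point energy and thermal enthalpy. Leaving the class aside and counting all 8,144 computed steps in which one molecule becomes two, none larger than 24 non-hydrogen atoms, the corrections have their median at -15.1 kcal/mol; -17.1 kcal/mol to -13.3 kcal/mol holds four in five; for a similar step of a class not counted here: take 15.1 kcal/mol off its electronic reaction energy; margin 2.0 kcal/mol. That margin comes from the steps counted, most of which lose a small molecule, and does not hold for every class: many steps that split a molecule take off about 18 kcal/mol. Among 367 counted steps of this class the median correction is -13.5 kcal/mol; -14.4 kcal/mol to -12.9 kcal/mol holds four in five; this step's own correction lies inside that range. To estimate the reaction energy in free energy of a further step of this class, take 13.5 kcal/mol off its electronic reaction energy and allow 0.9 kcal/mol, as far as that range reaches from the median; such a margin covers the correction alone and says nothing of how accurate either reaction energy is. The coarser rule, worked on this step, gives -62.5 kcal/mol where the calculation has -60.7 kcal/mol: 1.8 kcal/mol apart, inside the coarser rule's margin of 2.0 kcal/mol. With the class known, -47.4 kcal/mol less 13.5 kcal/mol comes to -60.9 kcal/mol, which leaves 0.2 kcal/mol to the computed -60.7 kcal/mol, inside the class's margin of 0.9 kcal/mol; of the two the class's rule lands nearer.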